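`C[C:2](=[CH2:9])[C:3](C)=[N+:4]=[N-:7]`

Methyl groups sit on C2 and C3 in the reaction `C[C:2](=[CH2:9])[C:3](C)=[N+:4]=[N-:7]>>C[C:2]1=[C:3](C)[N:4]=[N:7][CH2:9]1`, and C2 also carries the methylene end C9. As drawn, from left to right, this step is a 1,5-electrocyclisation of a vinyldiazo compound to a 3H-pyrazole. In the reactant, C9 is doubly bonded to C2, and C3 is doubly bonded to N4 of the diazo unit. N4 carries the formal positive charge and the terminal nitrogen N7 the formal negative charge. Neither nitrogen bears a substituent beyond these links. The one bond drawn as new is C9-N7, which forms between the methylene end and the terminal nitrogen. C2-C3 rises to a double bond, while C9-C2 and C3-N4 each drop to a single bond. The product `C[C:2]1=[C:3](C)[N:4]=[N:7][CH2:9]1` is a neutral five-membered ring in which C9 now bears N7 as well as C2 and its two hydrogens.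

Gas phase, electronic energies, barriers from the reactant at its lowest located minimum; the geometries come from B3LYP-D3(BJ)/def2-SVP. From B3LYP-D3(BJ)/def2-SVP to B3LYP-D3(BJ)/def2-TZVP this step's barrier goes from 25.7 kcal/mol to 25.9 kcal/mol: by +0.2 kcal/mol. For that change the class's median is +0.1 kcal/mol over 65 steps computed alike; eight of ten lie between -0.6 kcal/mol and +0.3 kcal/mol; this step lies inside that span. The class's median move is small, +0.1 kcal/mol, so it is the allowance that counts; for a next step of this class computed alike, add the class's median to its barrier at B3LYP-D3(BJ)/def2-SVP and allow 0.7 kcal/mol either way for the barrier at B3LYP-D3(BJ)/def2-TZVP: in the class itself that held for eight of ten or more of the steps. With nothing added this step's barriers at B3LYP-D3(BJ)/def2-SVP and at B3LYP-D3(BJ)/def2-TZVP lie 0.2 kcal/mol apart; the class's median added gives a sum of 25.8 kcal/mol, 0.1 kcal/mol away: within the allowance. This step is itself among the 65 steps counted.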